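On seeing `C/[N:6]=[N+:2](\C)[N-:4]C(=O)C(F)F.CO[C:5]#[CH:3]>>CO[C:5]1=[CH:3][N:6](C)[N:2](C)[N:4]1C(=O)C(F)F`, the forecaster thought of the two ends of the nitrogen chain reaching for the two alkyne carbons. As drawn, from left to right, this step is a 1,3-dipolar cycloaddition of an azimine to an alkyne. Partner A is `C/[N:6]=[N+:2](\C)[N-:4]C(=O)C(F)F`, which bears N2, N4 and N6, and partner B is `[CH:3]#[C:5]OC`, which bears C3 and C5.

Read the drawing atom by atom. In partner A, N6 carries a methyl group and a double bond to N2. N2 carries the formal plus charge and a second methyl group. N4 carries the formal minus charge and the difluoroacetyl group. In partner B, C3 is the alkyne end with its hydrogen, and C5 is the alkyne carbon with the methoxy group. Two bonds form, N6-C3 and N4-C5, and they close a ring of five atoms: N2, N4, C5, C3 and N6. N6-N2 drops to a single bond, and in the product C3 and C5 are joined by a double bond.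

The forecaster reasoned that C3 was the nucleophilic end of the alkyne. It reasoned that N6 was the most electrophilic nitrogen, since N6 stood doubly bonded to the cationic N2. N6-C3 should therefore be the shorter of the two distances at the transition state. The forecaster expected N4-C5 to be noticeably longer, with an acyl-deactivated nitrogen at one end. It argued that the acyl group on N4 and the methoxy group on C5 would make the transition state more polar and the two distances more unequal. The forecaster thought the bending of the linear triple bond would cost energy. It reasoned that the strong donor on the alkyne and the acyl group on partner A would give good frontier orbital matching. The forecaster inferred a figure for the barrier from that balance. One bond should be fairly developed and the other still long. The forecaster pictured a central transition state, midway between reactants and product.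

In the calculation the saddle point has a single imaginary frequency of 354i cm-1, and the path runs in one stage. Take the contact at the hydrogen-bearing alkyne end. The optimised structure has N6-C3 measuring 2.05 Å at the transition state. The forecast of 2.05 Å for N6-C3 was exactly right, which counts as a hit. Now the contact at the methoxy-bearing carbon: the same structure has N4-C5 measuring 2.42 Å. The forecast of 2.45 Å for N4-C5 was 0.03 Å too long, which counts as a hit. For scale, the finished ring has N6-C3 measuring 1.41 Å at the product end of the path and N4-C5 measuring 1.45 Å. In the motion across the saddle point, N6-C3 makes up 60% of the stretching of the two forming bonds in the imaginary mode, and N4-C5 makes up 40% of the stretching of the two forming bonds in the imaginary mode.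

How far have the bonds come? The charges are IAO charges and the bond orders are of Wiberg's kind, in the IAO basis, at B3LYP-D3(BJ)/def2-SVP. The bond order of N6-C3 at the transition state, 0.37, is larger than that of N4-C5, 0.20. The bonds already present in the partners carry a bond order of 1.35 for N6-N2 at the transition state, a bond order of 2.34 for C3-C5 and a bond order of 1.20 for N2-N4. Counted against the whole path, N6-C3 has made 34% of its change in bond order, and N4-C5 has made 21% of its change in bond order. The two forming bonds have made 28% of their change in bond order on average. The blind forecast that the transition state would be central does not hold: the transition state is early.

That leaves the energy. Energies are given in electronic energy at ωB97M-V/def2-TZVP//B3LYP-D3(BJ)/def2-SVP in the gas phase, unless something else is named, and a barrier is counted from the separated molecules. For the step as a whole, the calculation has a reaction energy in electronic energy between the separate, relaxed molecules of the two sides at ωB97M-V/def2-TZVP//B3LYP-D3(BJ)/def2-SVP in the gas phase that comes to -68.1 kcal/mol. The climb to the saddle point divides into the cost of reshaping each partner and the attraction between them: the 10.1 kcal/mol of electronic energy to distort partner A, the 11.6 kcal/mol of electronic energy to distort partner B and the electronic interaction energy of -18.6 kcal/mol between them add up to the barrier of 3.1 kcal/mol in electronic energy above the separated molecules at B3LYP-D3(BJ)/def2-SVP in the gas phase. The electronic distortion energy of partner B at B3LYP-D3(BJ)/def2-SVP in the gas phase, 11.6 kcal/mol, is larger than that of partner A, 10.1 kcal/mol. Then comes an 11.6 kcal/mol barrier in electronic energy above the separated molecules at ωB97M-V/def2-TZVP//B3LYP-D3(BJ)/def2-SVP in the gas phase. The blind forecast of 15.0 kcal/mol for the barrier in electronic energy above the separated molecules at ωB97M-V/def2-TZVP//B3LYP-D3(BJ)/def2-SVP in the gas phase was 3.4 kcal/mol too high.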